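The bonds to be made and broken carry labels on their heavy atoms in the step as drawn: `C[CH:7](O)[CH:2](O)[NH:8]N.[H]/[N:4]=[CH:3]\C>>C[CH:3]([NH2:4])[CH:7](C)O.N/[N:8]=[CH:2]/O`.

Its class: steps of two public data sets, computed anew, in which bonds between the same elements form, break and change their order in the same pattern.

What are the two molecules? `C[CH:7](O)[CH:2](O)[NH:8]N` has a chain of three carbons: a methyl group, C7 and C2. C7 bears that methyl group, a hydroxyl group and one hydrogen. C2 bears a second hydroxyl group, one hydrogen and N8. N8 bears H8 and an amino group. The other molecule, `[H]/[N:4]=[CH:3]\C`, has the double bond C3-N4. C3 bears a methyl group and one hydrogen, and N4 bears one hydrogen. Neither molecule carries a formal charge.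

Which bonds form and which break? C7-C3 forms between the two molecules, and N4-H8 forms as well. C7-C2 breaks, and H8-N8 breaks.

What happens to the bonds that stay? C2-N8 rises to a double bond, and C3-N4 drops to a single bond.

Where do the atoms go? C7, with its methyl group and hydroxyl group, passes from C2 to C3. H8 passes from N8 to N4. C2 stays with N8, so the chain of the larger molecule splits in two.

Which atoms stand outside the change? As drawn, the methyl groups, the hydroxyl groups and the amino group on N8 keep all their bonds.

What do the reacting atoms form at the saddle point? There they form a ring of six atoms: C7, C3, N4, H8, N8 and C2.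

What is new in the products? In `C[CH:3]([NH2:4])[CH:7](C)O`, the new bond C7-C3 joins two carbons that each bear a methyl group, and C3 now bears an amino group. In `N/[N:8]=[CH:2]/O`, C2 bears a hydroxyl group and one hydrogen, and N8 bears an amino group across the double bond from C2.

On geometries from B3LYP-D3(BJ)/def2-SVP throughout: electronic energies in the gas phase, with barriers from the separated molecules.

The barrier of this step: 70.0 kcal/mol at B3LYP/def2-SVP; 61.9 kcal/mol at B3LYP-D3(BJ)/def2-SVP; the move, -8.1 kcal/mol.

That move has a median of -7.2 kcal/mol in its class (88 steps computed alike) and runs from -8.4 kcal/mol to -5.7 kcal/mol in eight of ten: this step lies inside that span.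

What to allow for on a next step of this class computed alike: 1.5 kcal/mol around the barrier at B3LYP/def2-SVP with the class's median added, as in eight of ten or more of these steps.

On this step itself 70.0 kcal/mol with the median added gives 62.8 kcal/mol, 0.9 kcal/mol from the 61.9 kcal/mol at B3LYP-D3(BJ)/def2-SVP: within that allowance; with nothing added the two barriers lie 8.1 kcal/mol apart; this step is itself among the 88 steps counted.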